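The forecaster thought of a ring that sheds its two nitrogens on seeing `CC(=O)c1ccc([C:9]2=[CH:5][CH2:4][N:2]=[N:7][CH2:8]2)cc1>>CC(=O)c1ccc([C:9]([CH:5]=[CH2:4])=[CH2:8])cc1.[N:2]#[N:7]`. The step drawn here, read from left to right, is a retro-Diels-Alder loss of dinitrogen from a 3,6-dihydropyridazine to a diene.

Reading the drawing: the ring has six atoms, in the order C9, C5, C4, N2, N7, C8. C9 and C5 share the carbon-carbon double bond, and N2 and N7 share the nitrogen-nitrogen double bond. The methylene carbon C4 links C5 to N2, and the methylene carbon C8 links C9 to N7. C9 also carries the aryl ring, which bears the acetyl group. Comparing the two sides, C4-N2 and C8-N7 break, and the two nitrogens leave triply bonded to each other. C4-C5 rises to a double bond, C9-C8 rises to a double bond, and C5-C9 drops to a single bond.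

The forecaster reasoned that the strong triple bond of dinitrogen would make the step strongly downhill. A step that downhill should have its transition state on the reactant side, and so should count as early. The forecaster expected both breaking bonds to stretch only moderately beyond a normal single bond. The forecaster argued that the aryl group on C9 should help the growing diene conjugation on the C8 side. It expected C8-N7 to end up a little longer than C4-N2 at the transition state. The forecaster judged that the acetyl group on the distant ring should leave the barrier almost untouched. For the height, the forecaster reasoned that loss of dinitrogen here should need only mild heating. That should put the barrier well beneath that of a comparable hydrocarbon ring.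

Turning to the calculation, the path has a single stage. Geometry comes first in these notes. One breaking bond goes from C4-N2 measuring 1.51 Å at the reactant end of the path to C4-N2 measuring 1.89 Å at the transition state. The forecast of 2.08 Å for C4-N2 came out 0.19 Å too long. The other breaking bond goes from C8-N7 measuring 1.50 Å at the reactant end of the path to C8-N7 measuring 1.78 Å at the transition state. The forecast of 2.14 Å for C8-N7 came out 0.36 Å too long. C4-N2 at the transition state, 1.89 Å, is longer than C8-N7, 1.78 Å. The forecast that C8-N7 would be the longer of the two does not hold.

Now for the electrons. The bond orders are of Wiberg's kind, in the IAO basis and the charges are IAO charges, at B3LYP-D3(BJ)/def2-SVP. The breaking bonds show a C4-N2 bond order of 0.55 at the transition state and a C8-N7 bond order of 0.62. The nitrogen pair has an N7-N2 bond order of 2.36. The carbon frame has a C4-C5 bond order of 1.33, a C9-C8 bond order of 1.23 and a C5-C9 bond order of 1.49.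

Charges next, one atom at a time. The computed structures have C4 with a charge of -0.19 e at the reactant end of the path, then C4 with a charge of -0.22 e at the transition state. Its nitrogen partner appears as N2 with a charge of -0.09 e at the reactant end of the path, then N2 with a charge of -0.06 e at the transition state. On the other side of the ring stands C8 with a charge of -0.19 e at the reactant end of the path, then C8 with a charge of -0.20 e at the transition state. Its partner appears as N7 with a charge of -0.09 e at the reactant end of the path, then N7 with a charge of -0.05 e at the transition state.

How far along is the saddle point? C4-N2 has made 42% of its change in bond order, and C8-N7 has made 35% of its change in bond order. The two breaking bonds have made 39% of their change in bond order on average. The blind forecast that the transition state would be early holds: the saddle point is early.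

Energies close these notes. The level is ωB97M-V/def2-TZVP//B3LYP-D3(BJ)/def2-SVP in the gas phase and the energies are given in electronic energy with zero-point energy, unless something else is named; a barrier is counted from the reactant at its lowest located minimum. For the whole step, the calculation has a reaction energy in electronic energy with zero-point energy between the separate, relaxed molecules of the two sides at ωB97M-V/def2-TZVP//B3LYP-D3(BJ)/def2-SVP in the gas phase that comes to -39.5 kcal/mol. What does a surrounding medium do to the climb? Going from the gas phase to the SMD (solvation model based on density) continuum model of toluene at B3LYP-D3(BJ)/def2-SVP, in electronic energy, raises the barrier, counted from the reactant at its lowest located minimum, by 1.7 kcal/mol. Going from the gas phase to the SMD (solvation model based on density) continuum model of acetonitrile at B3LYP-D3(BJ)/def2-SVP, in electronic energy, raises the barrier, counted from the reactant at its lowest located minimum, by 2.9 kcal/mol. Back in the gas phase, how high is the climb? The barrier in electronic energy with zero-point energy above the reactant at its lowest located minimum in the gas phase, always with the saddle point and the minima on both sides as optimised at B3LYP-D3(BJ)/def2-SVP, comes to 8.0 kcal/mol at B3LYP-D3(BJ)/def2-SVP, 7.4 kcal/mol at B3LYP/6-31G(d), 9.8 kcal/mol at M06-2X/6-311+G(d,p), 10.5 kcal/mol at M06-2X/6-31G(d) and 11.0 kcal/mol at ωB97M-V/def2-TZVP. The blind forecast of 26.0 kcal/mol for the barrier in electronic energy with zero-point energy above the reactant at its lowest located minimum at ωB97M-V/def2-TZVP//B3LYP-D3(BJ)/def2-SVP in the gas phase came out 15.0 kcal/mol too high.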